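How high is the barrier when a ruthenium complex hands hydrogen to a ketone attached to a bridged carbon frame? The drawing sets out the step: `CC1(C)[C@@H]2CC[C@@]1(c1nc(-c3cccc(F)c3)no1)[C:3](=[O:5])C2.[RuH:6]<-1<-2<-3<-4<-5<-6(<-[c]7([cH]5[c]1(C)[cH]2[c]4([cH]73)C)C)[N](S(=O)(C)=O)CC[NH2:1]6>>CC1(C)[C@@H]2CC[C@@]1(c1nc(-c3cccc(F)c3)no1)[C@@H:3]([OH:5])C2.[Ru:6]<-1<-2<-3<-4<-56(<-[cH]7[c]1([cH]5[c]2(C)[cH]4[c]73C)C)[N](S(C)(=O)=O)CC[NH:1]6`. The step is the reduction of a carbonyl group by a ruthenium hydride and the amine bound beside it. At the start Ru6 holds mesitylene and a mesylated ethylenediamine. H6 sits on Ru6 as the hydride, and H1 sits on N1, the amine nitrogen of the chelate ring, which stays bonded to Ru6 from one end of the drawing to the other. The ketone carbon C3 carries O5 and belongs to a bridged bicyclic carbon frame with a dimethyl-substituted bridge, and the bridgehead beside C3 bears an oxadiazole ring with a fluorophenyl group at its far end. OrbMol v2 (a neural network potential) produced energies and structures. The drawing ends with the alcohol on that same frame and with the metal fragment as its amido complex. By the drawing, C3-H6 and O5-H1 form while Ru6-H6 and N1-H1 break. Several matters stay open in the drawing. Do the partners remain together at both ends of the step? Does the path cross a single saddle point, or does it stop on the way? How far has each bond travelled at the top, and where does the finish lie against the outset? At the start and at the end the two molecules form one complex. A stop on the way, at an ion pair in which only the hydride has moved, is not ruled out by this method, and it would mean a second saddle point. Bond lengths at the start and the end are left out, as too few were checked. The geometry of the top comes next. C3-H6 is 1.40 Å at the top, and Ru6-H6 stands at 1.80 Å at the top. O5-H1 is 1.62 Å at the top, and at the top N1-H1 reads 1.05 Å. O5-C3 is 1.27 Å at the top, and Ru6-N1 is 2.12 Å at the top. OrbMol v2 imitates ωB97M-V/def2-TZVPD, and a small network trained at this level on like steps corrected its electronic energies. The angle Ru6-H6-C3 measures 148° at the top, and the angle N1-H1-O5 measures 159° at the top. Barriers count from the first minimum, in gas-phase electronic energy. The path of the step crosses a saddle point 14.3 kcal/mol above the start. The barrier counts from a single arrangement and conformer of the partners, and a lower one is not ruled out. The step ends 3.1 kcal/mol below its start. The electronic energies include no zero-point energy, while a hydrogen moves in this step. The other steps of the cycle were not computed.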